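Let us put both reactions on the board. One is `C=C[N:9]=[N+:4]=[N-:3].FC[C:8]#[CH:1]>>C=C[n:9]1[n:4][n:3][cH:1][c:8]1CF`, and the other is `C[Si](C)(C)C[N:9]=[N+:4]=[N-:3].FC[C:8]#[CH:1]>>C[Si](C)(C)C[n:9]1[n:4][n:3][cH:1][c:8]1CF`. Both start from an azide and from the same alkyne, `[CH:1]#[C:8]CF`, which carries a fluoromethyl group on C8 and a hydrogen on C1. The azide chain runs N9, N4, N3. The one change is the group on N9: a vinyl group in one reaction, a (trimethylsilyl)methyl group in the other. In that second group, a methylene stands between N9 and the silicon. N9 is an atom that gains a bond: N9-C8 forms. At the other end of the chain, N3-C1 forms. The varied group therefore sits directly on a reacting atom. The ring in each drawn product has five atoms, with the fluoromethyl group on the carbon next to the substituted nitrogen.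

What does swapping one group for the other do to the barrier? Does the swap touch N9-C8, the bond at the atom bearing the group? Does it reach N3-C1 at the other end of the azide? And where does each step end?

We start with the energies. What follows is electronic energy at ωB97M-V/def2-TZVP on geometries from B3LYP-D3(BJ)/def2-SVP in the gas phase, with each barrier counted from the separated molecules, wherever nothing else is named. On the barrier, going from the vinyl member to the (trimethylsilyl)methyl member lowers the barrier in electronic energy above the separated molecules at ωB97M-V/def2-TZVP//B3LYP-D3(BJ)/def2-SVP in the gas phase by 1.8 kcal/mol, from 19.0 kcal/mol to 17.2 kcal/mol.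

Now we turn to the two saddle points. The transition state is early in both members. The group stands on N9. The bond to ask about next is N9-C8, with N3-C1 written beside it. How long is each in the vinyl member? The optimised structure has it plainly: N3-C1 at the transition state of the vinyl member, 2.09 Å, is shorter than N9-C8, 2.23 Å. We now write up the other azide: N3-C1 at the transition state of the (trimethylsilyl)methyl member, 2.11 Å, is shorter than N9-C8, 2.22 Å.

How do the two members compare once we also ask how far each new bond has come? Bond orders are Wiberg bond orders in the IAO basis, at B3LYP-D3(BJ)/def2-SVP. Across the pair, the two members are about the same in the N9-C8 distance, the N3-C1 distance, the share of its change in bond order that N9-C8 has made and the share of its change in bond order that N3-C1 has made, all at the transition state.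

Now we go to the end of the step, where the two products stand on the board. Here, the reaction energy in electronic energy between the separate, relaxed molecules of the two sides at ωB97M-V/def2-TZVP//B3LYP-D3(BJ)/def2-SVP in the gas phase for the vinyl member, -73.4 kcal/mol, is higher than that for the (trimethylsilyl)methyl member, -79.4 kcal/mol.

And the level that supplied the geometries has its own pair of barriers: the barrier in electronic energy above the separated molecules at B3LYP-D3(BJ)/def2-SVP in the gas phase for the (trimethylsilyl)methyl member, 11.2 kcal/mol, is lower than that for the vinyl member, 12.7 kcal/mol.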